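`COC(=O)[N-:6]/[N+:2](C)=[N:8]/C.FC(F)(F)[C:3]#[CH:7]>>COC(=O)[N:6]1[N:2](C)[N:8](C)[CH:7]=[C:3]1C(F)(F)F`

`COC(=O)[N-:6]/[N+:2](C)=[N:8]/C.C[C:3]#[CH:7]>>COC(=O)[N:6]1[N:2](C)[N:8](C)[CH:7]=[C:3]1C`

The two reactions shown share their class: either one, taken from left to right as drawn, is a 1,3-dipolar cycloaddition of an azimine to an alkyne.

The single change between the two structures is the group on C3: the trifluoromethyl member has a trifluoromethyl group there, the methyl member a methyl group. On the left-hand side of each reaction I have two separate molecules. One is the azimine, the same in both members, an open chain of three nitrogens, N6, N2 and N8. N6 bears the methoxycarbonyl group and a negative formal charge, N2 bears a methyl group and a positive formal charge, and N8 bears a methyl group and is drawn double-bonded to N2. The other molecule is the alkyne, with a triple bond between C3 and C7; C7 is the end carbon with its hydrogen. On the right-hand side of each reaction there is one neutral molecule, a ring of five atoms: N6, N2, N8, C7 and C3. The right-hand side has two bonds that the left-hand side lacks: N8-C7 and N6-C3. No bond is gone outright. N8-N2 drops to a single bond, and C7-C3, triple on the left, is a double bond on the right. The changed group sits directly on an atom whose bonds change. On the left it hangs on the alkyne carbon C3; on the right it hangs on the ring carbon C3, which is bonded to N6 and C7.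

Both reaction energies are defined alike: the difference between the separate, relaxed molecules of the two sides, with the left-hand side subtracted; which member has the lower, that is the more negative, reaction energy is said only for differences above 1.0 kcal/mol; gas phase and electronic energy are common to the four reaction energies; the four numbers rest on the structures optimised at B3LYP-D3(BJ)/def2-SVP.

At B3LYP-D3(BJ)/def2-SVP, -68.8 kcal/mol is computed as the reaction energy of the trifluoromethyl member, -64.1 kcal/mol as that of the methyl member; the trifluoromethyl member's reaction energy is the lower of the two, by 4.7 kcal/mol.

For the reaction energy at ωB97M-V/def2-TZVP the calculation returns -66.4 kcal/mol for the trifluoromethyl member and -62.3 kcal/mol for the methyl member; the difference comes to 4.1 kcal/mol, and the lower value belongs to the trifluoromethyl member.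

The difference, the methyl member's reaction energy less the trifluoromethyl member's, is what a formal exchange would cost or give: the methyl member's reaction forwards together with the trifluoromethyl member's backwards.

From B3LYP-D3(BJ)/def2-SVP to ωB97M-V/def2-TZVP, +2.4 kcal/mol is the shift of the trifluoromethyl member's reaction energy and +1.8 kcal/mol that of the methyl member's; with its sign, the difference is +4.7 kcal/mol before and +4.1 kcal/mol after the change, 0.6 kcal/mol apart.

From 377 reactions of this class 570 pairs were formed and counted: a reaction energy shifts by 1.6 kcal/mol in the median, a difference by 1.1 kcal/mol (sizes only); eight in ten differences change by 2.0 kcal/mol at most; of 447 pairs with a lower member at B3LYP-D3(BJ)/def2-SVP, that member is still the lower at ωB97M-V/def2-TZVP in 417, the other one in 1, and the call is too close in 29; that count includes this pair.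

Given a further pair from this class, take the difference as it stands at B3LYP-D3(BJ)/def2-SVP and use that value at ωB97M-V/def2-TZVP: eight pairs out of ten stay within 2.0 kcal/mol; the ranking is kept in 417 of 447 ranked pairs; the 1.1 kcal/mol of a difference compares with 1.6 kcal/mol for a reaction energy on its own: larger, though not double; the counts compare one setting with the other and give no verdict on either level.

For this pair the rule is off by 0.6 kcal/mol, a miss within the 2.0 kcal/mol that covers eight pairs in ten; and the trifluoromethyl member keeps the lower reaction energy from B3LYP-D3(BJ)/def2-SVP to ωB97M-V/def2-TZVP.

How often such an estimate holds was counted on some computed cases of the class; for further cases it may hold less often.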